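What could the forecaster see? Only the drawn structures, the list of bonds that change, and the questions asked. No energy, no length and no bond order of the saddle point was on view.

What do the structures say? The reactant `C=[C:8]1[O:1][C:2](=O)N[N:5]1C` is a five-membered ring that carries a methylene group outside the ring on C8 and a methyl group on N5. The products are `C[N:5]1N[C:2]1=O`, a three-membered ring, and `C=[C:8]=[O:1]`. Between the two pictures N5-C2 forms, C2-O1 breaks and N5-C8 breaks. In the reactant N5 and C2 are separated by the ring nitrogen that bears hydrogen, so the new bond makes the small ring out of these three atoms.

How did the forecaster come to a barrier? The forecaster judged the reactant to be well stabilised by conjugation in its carbamate part and in its substituted alkene. It reasoned that the three-membered product would give up much of its amide conjugation, and that the second product would be a high-energy cumulene as well. The products were therefore expected to lie a good deal above the reactant, and the barrier would have to stand above them. The forecaster argued that the ring would offer poor overlap for expelling one fragment while the small ring closes, so its barrier should come out very large.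

What look did it give the transition state? The forecaster reasoned that a step with such costly products should have a product-like, late transition state. C2-O1 was expected to be largely broken there, with the departing fragment nearly developed. The forecaster pictured C2 as a carbonyl carbon that is deprived of its oxygen partner and would need compensation from the lone pair on N5. It thought that N5 would have to swing toward C2 by compressing the angle at the nitrogen between them, and that much of this closure should already be done at the saddle point. The methyl group on N5 was thought to help the closure somewhat.

Bond orders (Wiberg, IAO basis) and IAO charges are ours, at B3LYP-D3(BJ)/def2-SVP on the geometries of the RGD1 data set. The saddle point and the energies are that set's own: electronic energies at B3LYP-D3/TZVP in the gas phase, each side as the set optimised it, each molecule on its own. The set assigned the saddle point to this reaction with a trained classifier, and it reports no path followed from it at a DFT level.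

What are the distances at the saddle point? There the reacting atoms form a ring of four atoms. For the new bond the optimised structure has N5-C2 measuring 1.58 Å at the transition state. On this length, the forecast of 1.60 Å for N5-C2 came out 0.02 Å too long, which counts as a hit. The bond from the carbonyl carbon to the ring oxygen comes next, with C2-O1 measuring 2.17 Å. The forecast of 2.10 Å for C2-O1 came out 0.07 Å too short, which counts as a hit. The third bond appears as N5-C8 measuring 1.52 Å.

How high is the saddle point? The products come with a 47.6 kcal/mol reaction energy. The way back has a 15.8 kcal/mol reverse barrier above the separate products. In the forward direction the calculation finds a barrier of 63.4 kcal/mol above the reactant. As for that height, the blind forecast of 80.0 kcal/mol for the barrier came out 16.6 kcal/mol too high.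

How far has each bond come? By the bond orders, N5-C2 has made 62% of its change in bond order at the transition state, and C2-O1 has made 81% of its change in bond order. For the bond between N5 and the carbon that leaves, N5-C8 has made 25% of its change in bond order. At the transition state, N5-C8 is less advanced than N5-C2, and at the transition state, N5-C8 is less advanced than C2-O1. Over all three, the three forming and breaking bonds have made 56% of their change in bond order on average at the transition state. Where that places the saddle point between the two sides: the blind forecast that the transition state would be late does not hold: this is a central transition state.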